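As drawn in `O[C@H:5]([CH2:8][CH:4]=[CH2:2])[CH:6]=[CH2:7]>>O/[CH:5]=[CH:6]/[CH2:7][CH2:2][CH:4]=[CH2:8]`, a hydroxyl group and one hydrogen sit on C5. The same carbon bears a vinyl group directly, through C6, with C7 as its methylene end. Through the methylene carbon C8 it also bears an allyl arm, which runs on to C4 and the methylene end C2. The step drawn here, read from left to right, is a Cope rearrangement. The two methylene ends are joined: C2-C7 forms. C8-C5 breaks. C2-C4 drops to a single bond, and C6-C7 drops to a single bond. C4-C8 rises to a double bond, and C5-C6 rises to a double bond. At the saddle point, C2, C4, C8, C5, C6 and C7 form a ring of six atoms in a boat shape. In the product the hydroxyl group stands on the doubly bonded carbon C5, and C8 is the methylene end of a terminal double bond. Both barriers count from the reactant at its lowest located minimum, at B3LYP-D3(BJ)/def2-SVP in the gas phase, with geometries and harmonic frequencies of that level; in this class one molecule passes through the saddle point. The energy that vibrations keep at absolute zero, the zero-point energy, differs between starting point and saddle point: that difference is added to the electronic barrier. With zero-point energy the barrier of this step reads 38.8 kcal/mol, in electronic energy 40.5 kcal/mol: they differ by the correction, -1.7 kcal/mol. Four in five of 506 counted steps of the class show a correction from -1.5 kcal/mol to -0.5 kcal/mol, median -1.1 kcal/mol; this step's correction lies under that range. On a further step of the class take 1.1 kcal/mol off the electronic barrier and keep a margin of 0.6 kcal/mol: that held in at least four of five counted steps. What the median correction gives here, 39.4 kcal/mol, misses the computed 38.8 kcal/mol by 0.6 kcal/mol: inside the margin; the margin is the longer of that range's two sides from the median, so a step beyond the end nearer the median can still lie inside it. For steps of this kind the more reliable ωB97M-V/def2-TZVP puts the electronic barrier about 7 kcal/mol higher than B3LYP-D3(BJ)/def2-SVP does, which would make it about 48 kcal/mol for this step.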